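Look at this step as drawn: `[CH2:6]=[S+:9][O-:5].C/[CH:2]=[CH:8]\C(F)(F)F>>C[C@H:2]1[CH2:6][S:9][O:5][C@H:8]1C(F)(F)F`. Start with what you can read straight off it: which groups sit on the reacting atoms, and which sit next to them. What does C2 carry? One hydrogen and a methyl group. And C8? One hydrogen and a trifluoromethyl group, whose carbon holds three fluorines. The double bond C2-C8 therefore has one group on each of its carbons, and the drawing places those two groups cis to each other. Now turn to the other molecule. C6 is a methylene end, with two hydrogens and a double bond to S9. S9 carries a formal positive charge, and O5, bonded to it, carries a formal negative charge. Neither of these two atoms bears any further group. You have a chain of three atoms, C6, S9 and O5, and its two hydrogens are its only substituents.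

As drawn, from left to right, this step is a 1,3-dipolar cycloaddition of a sulfine (a thiocarbonyl oxide) to an alkene.

Which atoms meet? The two ends of the chain meet the two alkene carbons. C6 goes to C2, the carbon with the methyl group, and O5 goes to C8, the carbon with the trifluoromethyl group. Two bonds form, C6-C2 and O5-C8. What becomes of the double bonds? C6-S9 drops to a single bond, and C2-C8 drops to a single bond. S9-O5 is drawn single on both sides. The formal charges on S9 and O5 are gone from the drawn product.

Now read round the product, starting from C2: you pass C6, S9, O5 and C8, and then you are back at C2. That is a five-membered ring of three carbons, one sulfur and one oxygen. The methyl group stays on C2 and the trifluoromethyl group stays on C8, and these two ring carbons are neighbours. C6 remains a methylene, now between C2 and S9. The drawing marks C2 and C8 as stereocentres. At the saddle point the reacting atoms form a ring of five atoms, and the shape is endo. How far along its path does that saddle point lie?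

At B3LYP-D3(BJ)/def2-SVP in the gas phase: electronic energies, counted from the complex of the two partners; a bond's progress is the share made of its change in Wiberg bond order between the path's two ends. This step's barrier is 15.5 kcal/mol and its reaction energy -37.8 kcal/mol. The saddle point has C6-C2 at 2.19 Å (bond order 0.39) and O5-C8 at 2.21 Å (bond order 0.29). There the two forming bonds have come 34% of their way on the mean; in its class, 299 steps computed alike, the median is 37% and eight of ten lie between 33% and 39%: this step lies at the lower edge of that span, within a point of its end. Halved at the median of their reaction energies, -30.6 kcal/mol, these steps show a median of 36% at the saddle points of the more downhill half and of 38% in the other half: in this class the bonds have come less far at the saddle points of the more downhill steps; this step is of the more downhill half. Three classes, computed alike and ordered by their median reaction energies, each with that median and, behind it, the median of how far the bonds have come at its saddle points: 258 steps of the kind a 1,3-dipolar cycloaddition of an azomethine ylide to an alkene: -43.0 kcal/mol, 27%; this step's own class, 299 steps: -30.6 kcal/mol, 37%; 32 steps of the kind a [2+2] cycloreversion of a cyclobutanone to a ketene and an alkene: +22.7 kcal/mol, 52%. On a next step of this step's class allow for 4 points to either side of the class's median: eight of ten or more of its steps lie within that; less far the more downhill that next step is. Oxidised sulfur needs a larger basis than def2-SVP. With the geometries unchanged, a better level, ωB97M-V/def2-TZVP, gives this step a barrier of 24.9 kcal/mol and a reaction energy of -30.9 kcal/mol. At ωB97M-V/def2-TZVP the median reaction energy for this step's class would be about -27 kcal/mol in place of -30.6 kcal/mol. At ωB97M-V/def2-TZVP the median reaction energy for the 1,3-dipolar cycloaddition of an azomethine ylide to an alkene would be about -52 kcal/mol in place of -43.0 kcal/mol.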